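`F/[C:9]([CH3:3])=[CH:2]/[CH:8]=[CH:4]\C=C\Cl`

The reacting atoms lie along a chain of five carbons. At one end stands the methyl carbon C3, which carries the migrating hydrogen H3 and is attached to C9. C9 also bears the fluorine and is double-bonded to C2. C2 and C8 each carry one hydrogen and are joined by a single bond. C8 is double-bonded to C4, the other end of the chain, and C4 bears a chlorovinyl group with its chlorine on the far carbon. The step is drawn as `F/[C:9]([CH3:3])=[CH:2]/[CH:8]=[CH:4]\C=C\Cl>>F[C:9](=[CH2:3])/[CH:2]=[CH:8]\[CH2:4]/C=C/Cl`. As drawn, from left to right, this step is a [1,5]-sigmatropic hydrogen shift. H3-C3 breaks and H3-C4 forms. In the same step, C3-C9 and C2-C8 each rise to a double bond, while C9-C2 and C8-C4 each drop to a single bond.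

The forecaster reasoned that the fluorine on C9 should have only a mild influence on the barrier. It argued that a carbon-hydrogen bond would have to be largely broken in a constrained loop, and it expected little charge stabilization to be available. For the energy of the step, the forecaster reasoned that conjugation would be interrupted, since a methylene would separate the chlorovinyl group from the fluorinated diene. It also expected the fluorinated alkene to go from trisubstituted to terminal. The forecaster judged that both changes would cost energy, and it expected the step to be uphill.

Energies are given in electronic energy at ωB97M-V/def2-TZVP//B3LYP-D3(BJ)/def2-SVP in the gas phase, unless something else is named, and a barrier is counted from the reactant at its lowest located minimum. For the hydrogen transfer, the calculation finds a barrier in electronic energy above the reactant at its lowest located minimum at ωB97M-V/def2-TZVP//B3LYP-D3(BJ)/def2-SVP in the gas phase that comes to 45.3 kcal/mol. The blind forecast of 36.0 kcal/mol for the barrier in electronic energy above the reactant at its lowest located minimum at ωB97M-V/def2-TZVP//B3LYP-D3(BJ)/def2-SVP in the gas phase came out 9.3 kcal/mol too low.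

Turning to the level of theory, with the saddle point and the minima on both sides kept as optimised at B3LYP-D3(BJ)/def2-SVP, the barrier in electronic energy above the reactant at its lowest located minimum in the gas phase comes to 43.8 kcal/mol at B3LYP-D3(BJ)/def2-SVP, 45.4 kcal/mol at M06-2X/6-31G(d), 46.2 kcal/mol at M06-2X/def2-TZVP, 45.8 kcal/mol at ωB97X-D/def2-TZVP and 45.3 kcal/mol at ωB97M-V/def2-TZVP. Taken one at a time, set against B3LYP-D3(BJ)/def2-SVP, M06-2X/6-31G(d)//B3LYP-D3(BJ)/def2-SVP raises the barrier, counted from the reactant at its lowest located minimum, by 1.6 kcal/mol, both in electronic energy in the gas phase. In the same comparison, set against B3LYP-D3(BJ)/def2-SVP, M06-2X/def2-TZVP//B3LYP-D3(BJ)/def2-SVP raises the barrier, counted from the reactant at its lowest located minimum, by 2.4 kcal/mol, both in electronic energy in the gas phase. The remaining entry is the range-separated one: set against B3LYP-D3(BJ)/def2-SVP, ωB97X-D/def2-TZVP//B3LYP-D3(BJ)/def2-SVP raises the barrier, counted from the reactant at its lowest located minimum, by 2.0 kcal/mol, both in electronic energy in the gas phase.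

The step shows a reaction energy of 2.9 kcal/mol in electronic energy between the minima at the two ends of the path at ωB97M-V/def2-TZVP//B3LYP-D3(BJ)/def2-SVP in the gas phase. It also has a reaction energy of 5.6 kcal/mol in electronic energy between the minima at the two ends of the path at B3LYP-D3(BJ)/def2-SVP in the gas phase. It further has a reaction energy of 7.9 kcal/mol in electronic energy between the separate, relaxed molecules of the two sides at ωB97M-V/def2-TZVP//B3LYP-D3(BJ)/def2-SVP in the gas phase. The blind forecast of 6.0 kcal/mol for the reaction energy in electronic energy between the separate, relaxed molecules of the two sides at ωB97M-V/def2-TZVP//B3LYP-D3(BJ)/def2-SVP in the gas phase came out 1.9 kcal/mol too low, which counts as a hit.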